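`C[C:2](C)=[N+:1](c1cccc(Cl)c1)[BH3-:3]`

Two methyl groups sit on C2, and a meta-chlorophenyl ring sits on N1. N1 is joined to C2 by a double bond and to B3 by a single bond. N1 carries a formal positive charge, and B3, which bears three hydrogens including H3, carries a formal negative charge. The reaction as drawn is `C[C:2](C)=[N+:1](c1cccc(Cl)c1)[BH3-:3]>>C[CH:2](C)[N:1](c1cccc(Cl)c1)[BH2:3]`.

The step drawn here, read from left to right, is a hydride shift from boron to carbon in the Lewis adduct of a borane and an imine. The step starts from the Lewis adduct of the borane and the imine, and the B-N bond stays; this calculation treats that adduct alone, in the gas phase.

In the same step H3-C2 forms and B3-H3 breaks, while C2-N1 drops to a single bond. Both formal charges are gone in the product as drawn, where C2 bears two methyl groups and the former H3, and B3 keeps two hydrogens.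

The forecaster reasoned that H3 had to swing across N1 to reach C2, and that this geometry would raise the barrier compared with delivery between two molecules. It expected a strong electronic drive from an electrophilic C2 facing a hydridic H3 on a negatively charged boron. The two methyl groups would slightly dampen that electrophilicity, and the chlorinated ring should help by keeping C2 electron poor. Charge neutralization at the saddle point should repay part of the geometric cost. For the product, the forecaster pictured the nitrogen lone pair donating into the empty orbital on B3. It thought the H3-C2 bond stronger than the B3-H3 bond, and it expected the charge separation of the reactant to disappear. All of this should make the step strongly downhill.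

As for the energies, what follows is electronic energy at ωB97M-V/def2-TZVP on geometries from B3LYP-D3(BJ)/def2-SVP in the gas phase wherever nothing else is named, with each barrier counted from the reactant at its lowest located minimum. The saddle point carries a barrier of 25.2 kcal/mol in electronic energy above the reactant at its lowest located minimum at ωB97M-V/def2-TZVP//B3LYP-D3(BJ)/def2-SVP in the gas phase. The blind forecast of 18.0 kcal/mol for the barrier in electronic energy above the reactant at its lowest located minimum at ωB97M-V/def2-TZVP//B3LYP-D3(BJ)/def2-SVP in the gas phase came out 7.2 kcal/mol too low.

Zero-point energy is the vibrational energy that a molecule keeps even in its lowest vibrational state. With that term included, the calculation arrives at a barrier of 24.4 kcal/mol in electronic energy with zero-point energy above the reactant at its lowest located minimum at ωB97M-V/def2-TZVP//B3LYP-D3(BJ)/def2-SVP in the gas phase. Next in the sequence stands a barrier of 23.9 kcal/mol in enthalpy above the reactant at its lowest located minimum at ωB97M-V/def2-TZVP//B3LYP-D3(BJ)/def2-SVP in the gas phase. Moving on to free energy yields a barrier of 25.8 kcal/mol in free energy (harmonic, 1 atm) above the reactant at its lowest located minimum at ωB97M-V/def2-TZVP//B3LYP-D3(BJ)/def2-SVP in the gas phase. A separate treatment of the low modes brings a barrier of 25.3 kcal/mol in free energy (low modes after Grimme, 1 atm) above the reactant at its lowest located minimum at ωB97M-V/def2-TZVP//B3LYP-D3(BJ)/def2-SVP in the gas phase. The change of standard state leads to a barrier of 25.8 kcal/mol in free energy (harmonic, 1 M) above the reactant at its lowest located minimum at ωB97M-V/def2-TZVP//B3LYP-D3(BJ)/def2-SVP in the gas phase, alongside a barrier of 25.3 kcal/mol in free energy (low modes after Grimme, 1 M) above the reactant at its lowest located minimum at ωB97M-V/def2-TZVP//B3LYP-D3(BJ)/def2-SVP in the gas phase.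

The path ends with a reaction energy of -24.6 kcal/mol in electronic energy between the minima at the two ends of the path at ωB97M-V/def2-TZVP//B3LYP-D3(BJ)/def2-SVP in the gas phase. The calculation gives a reaction energy of -24.4 kcal/mol in electronic energy between the minima at the two ends of the path at B3LYP-D3(BJ)/def2-SVP in the gas phase. The step shows a reaction energy of -24.6 kcal/mol in electronic energy between the separate, relaxed molecules of the two sides at ωB97M-V/def2-TZVP//B3LYP-D3(BJ)/def2-SVP in the gas phase. The blind forecast of -30.0 kcal/mol for the reaction energy in electronic energy between the separate, relaxed molecules of the two sides at ωB97M-V/def2-TZVP//B3LYP-D3(BJ)/def2-SVP in the gas phase came out 5.4 kcal/mol too low.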